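In `OC[C@H]1CO1` a three-membered ring of two carbons and one oxygen carries a hydroxymethyl group. With labels, `OC[C@@H:9]1[O:3][CH2:8]1`, the substituted ring carbon is C9, the ring oxygen is O3, and the unsubstituted ring carbon is C8, a methylene position that holds H8. The hydroxymethyl group stands on C9 and takes no part in the bond changes as drawn.

The product, `OC[CH2:9][O+:3]=[CH-:8]`, is an open chain. Reading one structure against the other gives the changes. C9-C8 breaks, which opens the ring while both carbons stay on O3. C8-H8 breaks and C9-H8 forms, so that the hydrogen passes from the methylene carbon to its substituted neighbour. C8-O3 rises to a double bond, with a formal positive charge drawn on O3 and a formal negative charge on C8. At the saddle point three of the four named atoms form a ring, and one of the changing bonds lies outside it.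

The saddle point and the minima on either side of it were optimised at B3LYP-D3(BJ)/def2-SVP; every other level enters as a single point on those geometries. What does leaving out the dispersion term do to the barrier of this step? What does the change to the other level do to it? And how high is the barrier in each case?

A convention is needed before any energy: barriers are counted from the minimum at the reactant end of the path; unless something else is named they are given in electronic energy, in the gas phase, at B3LYP-D3(BJ)/def2-SVP.

On the dispersion term, at B3LYP-D3(BJ)/def2-SVP, in electronic energy, the D3(BJ) dispersion term moves the barrier, counted from the minimum at the reactant end of the path, by 0.2 kcal/mol, which counts as about the same. For the second change of level, the calculation finds that going from B3LYP-D3(BJ)/def2-SVP to ωB97M-V/def2-TZVP//B3LYP-D3(BJ)/def2-SVP, in electronic energy in the gas phase, lowers the barrier, counted from the minimum at the reactant end of the path, by 2.7 kcal/mol.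

The barriers themselves come next, for this one saddle point only and with no ranking of the levels intended: on the geometries optimised at B3LYP-D3(BJ)/def2-SVP, the saddle point's and those of the minima on both sides, the barrier in electronic energy above the minimum at the reactant end of the path in the gas phase comes to 81.3 kcal/mol at B3LYP-D3(BJ)/def2-SVP, 81.5 kcal/mol at B3LYP/def2-SVP and 78.6 kcal/mol at ωB97M-V/def2-TZVP.

The energy of the open-chain product relative to the ring is a separate matter. The geometry's own level yields a reaction energy of 47.9 kcal/mol in electronic energy between the minima at the two ends of the path at B3LYP-D3(BJ)/def2-SVP in the gas phase. With the dispersion term left out, the computed value is a reaction energy of 48.0 kcal/mol in electronic energy between the minima at the two ends of the path at B3LYP/def2-SVP//B3LYP-D3(BJ)/def2-SVP in the gas phase. The remaining single points give a reaction energy of 47.4 kcal/mol in electronic energy between the minima at the two ends of the path at ωB97M-V/def2-TZVP//B3LYP-D3(BJ)/def2-SVP in the gas phase.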